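In `CS[C:2](=[S:5])[O:9][C@@H:7](C)[CH2:4]CCOC(C)=O>>CS[C:2]([SH:5])=[O:9].CC(=O)OCC/[CH:4]=[CH:7]/C`, C7 carries a methyl group and the oxygen O9, its neighbour C4 carries H4 and a two-carbon chain ending in an ester group, and C2 carries O9, the thione sulfur S5 and a methylthio group.

As drawn, from left to right, this step is a Chugaev elimination.

As drawn, H4-S5 forms while H4-C4 and C7-O9 break; C4-C7 rises to a double bond, O9-C2 rises to a double bond and C2-S5 drops to a single bond. At the transition state the reacting atoms form a ring of six atoms.

The forecaster reasoned that the large, soft sulfur S5 would reach H4 easily and that the ring would be comfortable. It reasoned that the methyl group on C7 would help a little with the positive character there. The forecaster judged the distant ester group an ordinary saturated substituent. The forecaster argued that breaking the carbon-oxygen and carbon-hydrogen bonds would be costly. It reasoned that the new carbon-carbon pi bond, the sulfur-hydrogen bond and above all the exchange of a carbon-sulfur double bond for a carbon-oxygen double bond would more than repay that cost.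

For what follows, unless something else is named, an energy here is an electronic energy at ωB97M-V/def2-TZVP on geometries from B3LYP-D3(BJ)/def2-SVP in the gas phase and a barrier is counted from the reactant at its lowest located minimum. The calculation gives a barrier of 39.5 kcal/mol at ωB97M-V/def2-TZVP//B3LYP-D3(BJ)/def2-SVP in the gas phase, in electronic energy, above the reactant at its lowest located minimum. The blind forecast of 33.0 kcal/mol for the barrier in electronic energy above the reactant at its lowest located minimum at ωB97M-V/def2-TZVP//B3LYP-D3(BJ)/def2-SVP in the gas phase was 6.5 kcal/mol too low.

Starting from that bare figure, the ladder of kinds continues with a barrier of 34.8 kcal/mol at ωB97M-V/def2-TZVP//B3LYP-D3(BJ)/def2-SVP in the gas phase, in electronic energy with zero-point energy, above the reactant at its lowest located minimum. Its next rung is a barrier of 35.1 kcal/mol at ωB97M-V/def2-TZVP//B3LYP-D3(BJ)/def2-SVP in the gas phase, in enthalpy, above the reactant at its lowest located minimum. Then comes a barrier of 33.1 kcal/mol at ωB97M-V/def2-TZVP//B3LYP-D3(BJ)/def2-SVP in the gas phase, in free energy (harmonic, 1 atm), above the reactant at its lowest located minimum.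

The treatment of low modes after Grimme gives each vibration an entropy between that of a harmonic oscillator and that of a free rotor, closer to the rotor the softer the vibration, while zero-point energy and enthalpy stay harmonic. That treatment yields a barrier of 33.9 kcal/mol at ωB97M-V/def2-TZVP//B3LYP-D3(BJ)/def2-SVP in the gas phase, in free energy (low modes after Grimme, 1 atm), above the reactant at its lowest located minimum. The standard state comes last, with a barrier of 33.1 kcal/mol at ωB97M-V/def2-TZVP//B3LYP-D3(BJ)/def2-SVP in the gas phase, in free energy (harmonic, 1 M), above the reactant at its lowest located minimum and a barrier of 33.9 kcal/mol at ωB97M-V/def2-TZVP//B3LYP-D3(BJ)/def2-SVP in the gas phase, in free energy (low modes after Grimme, 1 M), above the reactant at its lowest located minimum.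

The zero of the count can also be moved. The end of the path is a starting point of its own, and from it the climb comes to a barrier of 35.9 kcal/mol at ωB97M-V/def2-TZVP//B3LYP-D3(BJ)/def2-SVP in the gas phase, in electronic energy, above the minimum at the reactant end of the path.

The step leads to a reaction energy of 8.1 kcal/mol at ωB97M-V/def2-TZVP//B3LYP-D3(BJ)/def2-SVP in the gas phase, in electronic energy, between the minima at the two ends of the path. Another level gives a reaction energy of 8.9 kcal/mol at B3LYP-D3(BJ)/def2-SVP in the gas phase, in electronic energy, between the minima at the two ends of the path. The final count is a reaction energy of 15.0 kcal/mol at ωB97M-V/def2-TZVP//B3LYP-D3(BJ)/def2-SVP in the gas phase, in electronic energy, between the separate, relaxed molecules of the two sides. The blind forecast of -3.0 kcal/mol for the reaction energy in electronic energy between the separate, relaxed molecules of the two sides at ωB97M-V/def2-TZVP//B3LYP-D3(BJ)/def2-SVP in the gas phase was 18.0 kcal/mol too low.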